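I start with the drawings. The hydrogen member is `C/[CH:9]=[C:7](\C)[CH:3]=[CH2:2]`, the hydroxy member is `C/[C:9](O)=[C:7](\C)[CH:3]=[CH2:2]`. Each is an open chain of four reacting carbons: C9, C7, C3, C2. C7 carries a methyl group in both. C2 is a plain methylene end in both. C9 carries a methyl group in both, and beside it either a hydrogen or a hydroxy group. That is the one change, and it sits directly on an atom that gains a bond.

What has to happen? C9-C2 forms and a four-membered carbon ring results. C7-C9 drops to a single bond, C7-C3 rises to a double bond, C3-C2 drops to a single bond. The products are `CC1=CCC1C` and `CC1=CCC1(C)O`.

Now the forecast made from the structures alone. The forecaster reasoned that the oxygen lone pair would stabilise the open chain through conjugation, and that this would be lost once C9 is saturated. It thought that the hydroxy group, placed on the chain side of C9, would have to turn inward toward the new bond. A filled orbital pushed into a developing bond should be repulsive, the forecaster argued. It expected the hydrogen member to close with the lower barrier, and it guessed a gap between the two.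

One convention before any energy: unless something else is named, an energy here is an electronic energy at ωB97M-V/def2-TZVP on geometries from B3LYP-D3(BJ)/def2-SVP in the gas phase, and a barrier is counted from the minimum at the reactant end of the path. On which member comes first, the blind forecast that the hydrogen member would have the lower barrier holds: the barrier in electronic energy above the minimum at the reactant end of the path at ωB97M-V/def2-TZVP//B3LYP-D3(BJ)/def2-SVP in the gas phase for the hydrogen member, 41.2 kcal/mol, is lower than that for the hydroxy member, 50.3 kcal/mol. I commit to the difference next: the barrier in electronic energy above the minimum at the reactant end of the path at ωB97M-V/def2-TZVP//B3LYP-D3(BJ)/def2-SVP in the gas phase of the hydroxy member lies 9.1 kcal/mol above that of the hydrogen member. As for the size of it, the blind forecast of 7.0 kcal/mol for the gap by which the hydrogen member would lie below the other, both barriers taken in electronic energy above the minimum at the reactant end of the path at ωB97M-V/def2-TZVP//B3LYP-D3(BJ)/def2-SVP in the gas phase, came out 2.1 kcal/mol too small.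

Where do the two steps end? In the calculation, the reaction energy in electronic energy between the minima at the two ends of the path at ωB97M-V/def2-TZVP//B3LYP-D3(BJ)/def2-SVP in the gas phase for the hydrogen member, 4.1 kcal/mol, is lower than that for the hydroxy member, 6.7 kcal/mol. For the place of the saddle point on the path, the transition state is central in both members.

I move on to the charges on the two ends of the new bond. A word on terms: by bond order is meant the Wiberg bond order in the IAO basis, by charge the IAO charge, at B3LYP-D3(BJ)/def2-SVP. The substituted end comes up now, and there the charge on C9 at the transition state of the hydrogen member, -0.10 e, is more negative than that at the transition state of the hydroxy member, 0.26 e. At the methylene end, the charge on C2 at the transition state of the hydrogen member, -0.27 e, is more positive than that at the transition state of the hydroxy member, -0.34 e.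

That leaves the new bond itself. The optimised saddle points say that C9-C2 at the transition state of the hydroxy member, 2.24 Å, is longer than that bond at the transition state of the hydrogen member, 2.16 Å. How does the C9-C2 distance at the transition state go with the barrier in this pair?

In this pair the lower barrier in electronic energy above the minimum at the reactant end of the path at ωB97M-V/def2-TZVP//B3LYP-D3(BJ)/def2-SVP in the gas phase goes with the shorter C9-C2 distance at the transition state.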